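I read the groups first. The step as drawn is `c1ccc(C[N:6]=[N+:1]=[N-:3])cc1.C[C:7]#[C:8]Br>>C[c:7]1[n:3][n:1][n:6](Cc2ccccc2)[c:8]1Br`. A benzyl group sits on N6. A methyl group sits on C7. A bromine sits on C8. N1 stands in the middle of the azide chain and N3 at its bare end. The step drawn here, read from left to right, is a 1,3-dipolar cycloaddition of an azide to an alkyne. Partner A is `[N-:3]=[N+:1]=[N:6]Cc1ccccc1`, which bears N1, N3 and N6, and partner B is `C[C:7]#[C:8]Br`, which bears C7 and C8. Two bonds have to form: N6-C8 and N3-C7. Each one joins a nitrogen of partner A to a carbon of partner B. The product carries a ring of five atoms, with the benzyl group on N6 and the bromine on the neighbouring C8.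

The forecaster reasoned that both partners must bend considerably on the way up. It expected the bromine to lower the empty orbital of partner B a little. The forecaster thought the benzyl group near N6 and the bromine near C8 would push that side apart. The forecaster guessed a figure for the barrier on those grounds. It reasoned that the methyl and the bromine would polarize the triple bond so that a nucleophilic nitrogen would prefer C7. It mistook N3 for the more nucleophilic end, which in an azide is the substituted nitrogen, here N6, and so it expected N3 to reach toward C7. It expected N3-C7 to be the more advanced bond at the saddle point, and it expected N6-C8 to trail. It guessed a length for each contact.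

I go to the saddle point and take the lengths first. The optimised structure has N6-C8 at 2.18 Å and N3-C7 at 2.25 Å at the transition state. The forecast of 2.30 Å for N6-C8 turned out 0.12 Å too long, which counts as a hit. The forecast of 2.15 Å for N3-C7 turned out 0.10 Å too short, which counts as a hit. I compare the finished ring, with N6-C8 at 1.36 Å at the product end of the path and N3-C7 at 1.36 Å.

Now I want a scale for progress. Charges are IAO charges and bond orders are Wiberg bond orders in the IAO basis, at B3LYP-D3(BJ)/def2-SVP. The two new bonds stand at a bond order of 0.27 for N6-C8 at the transition state and a bond order of 0.26 for N3-C7. N6-C8 has covered 22% of the way to its product bond order. N3-C7 has covered 20% of the way to its product bond order. The blind forecast that N3-C7 would be further along than N6-C8 at the transition state does not hold: N6-C8 and N3-C7 are about equally far along at the transition state. Along the path N6-C8 and N3-C7 change together. I place the structure on the path next: the saddle point is early, and the path has a single stage.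

Which partner gives electrons? Partner A has given up 0.04 e of charge at the transition state, and partner B has taken up 0.04 e of charge at the transition state. I check the mode as well. The saddle point carries a single imaginary frequency of 426i cm-1.

Now I am ready for the energy. Energies are given in electronic energy at ωB97M-V/def2-TZVP//B3LYP-D3(BJ)/def2-SVP in the gas phase and a barrier is counted from the separated molecules, unless something else is named. How high is the climb? The calculation arrives at a barrier that comes to 19.5 kcal/mol in electronic energy above the separated molecules at ωB97M-V/def2-TZVP//B3LYP-D3(BJ)/def2-SVP in the gas phase. The blind forecast of 26.0 kcal/mol for the barrier in electronic energy above the separated molecules at ωB97M-V/def2-TZVP//B3LYP-D3(BJ)/def2-SVP in the gas phase turned out 6.5 kcal/mol too high.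

What does bending each partner cost? The electronic distortion energy of partner B at B3LYP-D3(BJ)/def2-SVP in the gas phase, 11.0 kcal/mol, is smaller than that of partner A, 17.1 kcal/mol. The 17.1 kcal/mol of electronic energy to distort partner A, the 11.0 kcal/mol of electronic energy to distort partner B and the electronic interaction energy of -14.3 kcal/mol between them add up to the barrier of 13.8 kcal/mol in electronic energy above the separated molecules at B3LYP-D3(BJ)/def2-SVP in the gas phase.

Where does the step end? I land on a reaction energy of -78.1 kcal/mol in electronic energy between the separate, relaxed molecules of the two sides at ωB97M-V/def2-TZVP//B3LYP-D3(BJ)/def2-SVP in the gas phase.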